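We start from the frontier orbitals of the two molecules in `c1csc([C:9]#[N+:7][O-:4])c1.C[C:8]([N+](=O)[O-])=[CH2:2]>>C[C@:8]1([N+](=O)[O-])[C:9](c2cccs2)=[N:7][O:4][CH2:2]1`, where partner A is `[O-:4][N+:7]#[C:9]c1cccs1`, which bears O4, N7 and C9, and partner B is `[CH2:2]=[C:8](C)[N+](=O)[O-]`, which bears C2 and C8. On the left of the board we write the HOMO of partner A at -6.3 eV at B3LYP-D3(BJ)/def2-SVP and the LUMO of partner A at -1.7 eV at B3LYP-D3(BJ)/def2-SVP. On the right we write the HOMO of partner B at -8.1 eV at B3LYP-D3(BJ)/def2-SVP and the LUMO of partner B at -2.5 eV at B3LYP-D3(BJ)/def2-SVP. Which pairing of a filled orbital with an empty one spans the narrower gap? Crossing the two columns, we find that the gap from the HOMO of partner B to the LUMO of partner A at B3LYP-D3(BJ)/def2-SVP, 6.3 eV, is larger than the gap from the HOMO of partner A to the LUMO of partner B at B3LYP-D3(BJ)/def2-SVP, 3.8 eV.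

As drawn, from left to right, this step is a 1,3-dipolar cycloaddition of a nitrile oxide to an alkene.

Now let us read the drawing. C9 carries the thiophene ring and is joined to N7, which carries O4. C8 carries a methyl group and a nitro group and is joined to the methylene end, C2. Two bonds form: C9-C8 and O4-C2. Nothing breaks as drawn. C8-C2 drops to a single bond, and C9-N7 is drawn triple on the left and double on the right. The product is drawn with a five-membered ring, and its nitro group and methyl group both stay on C8.

That leaves us with several open questions, and we need one convention to ask them: charges are IAO charges and bond orders are Wiberg bond orders in the IAO basis, at B3LYP-D3(BJ)/def2-SVP. How long are the new bonds at the saddle point, how far has each come, and where on the path does that point lie?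

The optimised saddle point has a single imaginary frequency of 420i cm-1, with C9-C8 at 2.27 Å and O4-C2 at 2.06 Å at the transition state. Beside those lengths we write C9-C8 measuring 1.53 Å at the product end of the path and O4-C2 measuring 1.44 Å. Turning to the bond orders, C9-C8 has made 26% of its change in bond order at the transition state, and O4-C2 has made 36% of its change in bond order. On average the two forming bonds stand at 31% of their change in bond order. What has happened meanwhile to the bonds that the two partners bring along? At the saddle point we find a bond order of 2.05 for C9-N7, a bond order of 1.50 for C8-C2 and a bond order of 1.37 for O4-N7. So where are we on the path, and does anything stand between the two ends? The transition state is early, and the path runs in one stage.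

Energies can now come onto the board, and energies are given in electronic energy at ωB97M-V/def2-TZVP//B3LYP-D3(BJ)/def2-SVP in the gas phase and a barrier is counted from the separated molecules, unless something else is named. What does it cost to bend each partner into shape, and what does their contact give back? In the calculation, the 20.5 kcal/mol of electronic energy to distort partner A, the 6.9 kcal/mol of electronic energy to distort partner B and the electronic interaction energy of -21.9 kcal/mol between them add up to the barrier of 5.5 kcal/mol in electronic energy above the separated molecules at B3LYP-D3(BJ)/def2-SVP in the gas phase. How high is the climb on our reference footing? The calculation gives a barrier of 10.0 kcal/mol at ωB97M-V/def2-TZVP//B3LYP-D3(BJ)/def2-SVP in the gas phase, in electronic energy, above the separated molecules. And where does the step end? Our last entry on the board is a -46.7 kcal/mol reaction energy at ωB97M-V/def2-TZVP//B3LYP-D3(BJ)/def2-SVP in the gas phase, in electronic energy, between the separate, relaxed molecules of the two sides.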